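Which bonds change in `C[Si](C)(C)CC[c:1]1[n:3][n:2][n:5](C)[n:7]1>>C[Si](C)(C)CC[C:1]#[N+:7][N-:5]C.[N:2]#[N:3]`, and what barrier does the calculation give for it?

Two bonds have to break, C1-N3 and N5-N2, and two others, C1-N7 and N2-N3, change in order. As drawn, from left to right, this step is a loss of dinitrogen from a 2,5-disubstituted tetrazole to a nitrile imine. Let us read the reactant, `C[n:5]1[n:2][n:3][c:1](CC[Si](C)(C)C)[n:7]1`, atom by atom. It is a five-membered ring of one carbon and four nitrogens. Going round the ring from the carbon, the atoms run C1, N3, N2, N5, N7, and N7 is bonded back to C1. Two of these ring atoms carry a substituent. N5 carries a methyl group. C1 carries a two-carbon chain, and the second carbon of that chain holds a silicon atom with three methyl groups. N2, N3 and N7 carry no substituent, so each of these three nitrogens has its two ring neighbours and nothing more.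

Now look at where the two breaking bonds lie. In the ring, N2-N3 stands between them on one side, and C1-N7 and the link from N7 to N5 stand between them on the other. Breaking C1-N3 and N5-N2 therefore cuts the ring in two places and leaves no ring in either product. The pair N2 and N3 has no bond left to the remaining atoms, and it leaves as dinitrogen, `[N:2]#[N:3]`, with N2-N3 drawn as a triple bond. The remaining atoms form the open chain `C[N-:5][N+:7]#[C:1]CC[Si](C)(C)C`. Here C1-N7 is drawn as a triple bond, N7 bears a formal positive charge, and N5, still attached to N7 and to its methyl group, bears a formal negative charge.

On geometries from B3LYP-D3(BJ)/def2-SVP throughout: electronic energies in the gas phase, with barriers from the reactant at its lowest located minimum. Between B3LYP-D3(BJ)/def2-SVP and B3LYP-D3(BJ)/def2-TZVP this step's barrier moves by -3.7 kcal/mol: from 45.1 kcal/mol to 41.4 kcal/mol. Eight of ten of the 125 steps of its class computed alike show a move between -3.8 kcal/mol and -3.2 kcal/mol, with a median of -3.5 kcal/mol: this step lies inside that span. The barrier at B3LYP-D3(BJ)/def2-SVP with the class's median added came within 0.3 kcal/mol of the barrier at B3LYP-D3(BJ)/def2-TZVP in eight of ten or more of these steps: allow for as much on a next step of the class. For this step too the sum came within the allowance: 41.6 kcal/mol, 0.2 kcal/mol from its barrier at B3LYP-D3(BJ)/def2-TZVP.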